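`CN(C)C(=O)[N-:6]/[N+:9](C)=[N:2]/C.C[C:4]#[CH:1]>>CN(C)C(=O)[N:6]1[N:9](C)[N:2](C)[CH:1]=[C:4]1C`

`C/[N:2]=[N+:9](\C)[N-:6]c1ccccc1.C[C:4]#[CH:1]>>C[N:2]1[N:9](C)[N:6](c2ccccc2)[C:4](C)=[CH:1]1`

One class holds both reactions shown: taken from left to right as drawn, either one is a 1,3-dipolar cycloaddition of an azimine to an alkyne.

The dimethylcarbamoyl member and the phenyl member share a chain of three nitrogen atoms, N2, N9 and N6, and the same alkyne. Each left-hand side holds two separate molecules. One is the open azimine, in which N2 carries a methyl group and a double bond to N9, N9 carries a methyl group and the positive formal charge, and N6 carries the negative formal charge. The other is the alkyne, whose triple bond C1-C4 joins C1, bearing hydrogen, to C4, bearing a methyl group. Each right-hand side holds one neutral molecule with a ring of five atoms: N6, N9, N2, C1 and C4. Two bonds are new there, N2-C1 and N6-C4. N2-N9 drops to a single bond, C1-C4 is a double bond on the right-hand side, and both formal charges are gone. No pair of atoms bonded on the left-hand side is parted on the right-hand side. The one group that changes stands on N6: a dimethylcarbamoyl group, attached through its carbonyl carbon, in the dimethylcarbamoyl member, and a phenyl group, attached through a ring carbon, in the phenyl member. On the left-hand side it sits directly on the negatively charged end of the chain; on the right-hand side it sits on the ring atom N6, itself bonded to C4.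

What is compared throughout is the reaction energy at B3LYP-D3(BJ)/def2-SVP in the gas phase; reaction energies are ranked with their signs, the more negative being the lower, and not ranked at 1.0 kcal/mol or less apart; a reaction energy is, for both members, the difference between the separate, relaxed molecules of the two sides, left-hand side subtracted from right-hand side; the same structures, optimised at B3LYP-D3(BJ)/def2-SVP, are used for both kinds of energy, and the harmonic frequencies come from that level; in the free energies the temperature is 298.15 K and each molecule is an ideal gas at 1 atm; two molecules end as one in both reactions: translation and rotation are given up for vibration, a loss of entropy that the free energy counts and the electronic energy does not. In electronic energy, -58.4 kcal/mol is computed as the reaction energy of the dimethylcarbamoyl member, -63.9 kcal/mol as that of the phenyl member: a difference of 5.5 kcal/mol, and the phenyl member lies lower. The dimethylcarbamoyl member has a reaction energy of -40.8 kcal/mol in free energy, the phenyl member one of -47.1 kcal/mol: the phenyl member is lower in reaction energy by 6.3 kcal/mol. The phenyl member's reaction energy less the dimethylcarbamoyl member's equals the energy of an exchange on paper, in which the phenyl member's reaction runs forwards and the dimethylcarbamoyl member's backwards. The dimethylcarbamoyl member's reaction energy shifts by +17.6 kcal/mol between electronic energy and free energy; the phenyl member's shifts by +16.8 kcal/mol; that takes the difference from -5.5 kcal/mol to -6.3 kcal/mol: a change of 0.8 kcal/mol. The count for this class covers 570 pairs built from 377 reactions: the median sizes are 17.1 kcal/mol for the shift of a reaction energy and 0.7 kcal/mol for the change of a difference; in eight pairs out of ten the change stays at 1.3 kcal/mol or less; of 447 pairs with a lower member in electronic energy, that member is still the lower in free energy in 418, the other one in 1, and the call is too close in 28; this pair was itself counted. Given a further pair from this class, take the difference in free energy to be its value in electronic energy: within 1.3 kcal/mol of that value eight times out of ten; in 418 of the 447 ranked pairs the lower member stays the same; the 0.7 kcal/mol of a difference compares with 17.1 kcal/mol for a reaction energy on its own: at least double; the counts compare one setting with the other and give no verdict on the harmonic treatment. This pair: a change of 0.8 kcal/mol in the difference, within the 1.3 kcal/mol that covers eight pairs in ten; the ranking is the same both times: the phenyl member lies lower in electronic energy and in free energy.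

How often such an estimate holds was counted on some computed cases of the class; for further cases it may hold less often.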